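Question: how high is the barrier of the exo, s-cis cycloaddition of `[CH2:3]=[CH:4]/[CH:9]=[CH:8]/OC` with `[CH2:5]=[CH:6]C=O`, and what does that number depend on?

Read the structures as drawn. The diene `[CH2:3]=[CH:4]/[CH:9]=[CH:8]/OC` carries a methoxy group on its end carbon C8, while the other end, C3, is a plain methylene. In `[CH2:5]=[CH:6]C=O` the aldehyde group sits on C6, and C5 is the free methylene end. Two new bonds close a ring of six atoms: C3-C5 forms and C8-C6 forms. C3-C4, C9-C8 and C5-C6 each drop to a single bond. C4-C9 rises to a double bond. In the product `CO[C@@H]1C=CCC[C@H]1C=O` the methoxy and aldehyde groups stand on neighbouring ring carbons.

The forecaster reasoned that the methoxy group gives electron density to the diene and that the aldehyde makes its partner a taker of it. It reasoned that this pairing should bring the barrier below that of an unsubstituted diene with ethylene. The exo shape was expected to cost something against the endo one, and the s-cis aldehyde was expected to give part of that back. For the reaction energy the forecaster reasoned that two pi bonds are traded for two sigma bonds in a six-membered ring, which should release much energy. It expected the lost conjugation of both partners to take back a small part.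

Now the convention: barriers are counted from the separated molecules; unless something else is named they are given in electronic energy, in the gas phase, at ωB97M-V/def2-TZVP//B3LYP-D3(BJ)/def2-SVP. For the climb to the saddle point the calculation gives a 16.4 kcal/mol barrier in electronic energy above the separated molecules at ωB97M-V/def2-TZVP//B3LYP-D3(BJ)/def2-SVP in the gas phase. On this number, the blind forecast of 14.5 kcal/mol for the barrier in electronic energy above the separated molecules at ωB97M-V/def2-TZVP//B3LYP-D3(BJ)/def2-SVP in the gas phase came out 1.9 kcal/mol too low, which counts as a hit. For the whole step the calculation gives a reaction energy of -40.3 kcal/mol in electronic energy between the separate, relaxed molecules of the two sides at ωB97M-V/def2-TZVP//B3LYP-D3(BJ)/def2-SVP in the gas phase. On this number, the blind forecast of -38.0 kcal/mol for the reaction energy in electronic energy between the separate, relaxed molecules of the two sides at ωB97M-V/def2-TZVP//B3LYP-D3(BJ)/def2-SVP in the gas phase came out 2.3 kcal/mol too high.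

Next comes the starting point of the count. The two partners can form a complex on their way to the saddle point, and from that zero the calculation gives a 16.0 kcal/mol barrier in electronic energy above the complex of the two partners at ωB97M-V/def2-TZVP//B3LYP-D3(BJ)/def2-SVP in the gas phase. At the level of the geometry itself, counted from the complex of the two partners the barrier in electronic energy at B3LYP-D3(BJ)/def2-SVP in the gas phase is 1.6 kcal/mol higher than counted from the separated molecules. Keep basis-set superposition in mind: with a double-zeta basis, partners that sit close use each other's basis functions, so the complex and the saddle point both come out a few kcal/mol too low relative to the separated molecules.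

The level of theory is the remaining choice. With the geometry kept as it is, the same saddle point gives a barrier in electronic energy above the separated molecules in the gas phase of 8.6 kcal/mol at B3LYP-D3(BJ)/def2-SVP, 15.1 kcal/mol at M06-2X/def2-TZVP, 9.7 kcal/mol at PBE0-D3(BJ)/def2-TZVP, 16.1 kcal/mol at ωB97X-D/def2-TZVP and 16.4 kcal/mol at ωB97M-V/def2-TZVP. Against the geometry's own level the calculation finds that going from B3LYP-D3(BJ)/def2-SVP to PBE0-D3(BJ)/def2-TZVP//B3LYP-D3(BJ)/def2-SVP, in electronic energy in the gas phase, raises the barrier, counted from the separated molecules, by 1.1 kcal/mol. It also finds that going from B3LYP-D3(BJ)/def2-SVP to M06-2X/def2-TZVP//B3LYP-D3(BJ)/def2-SVP, in electronic energy in the gas phase, raises the barrier, counted from the separated molecules, by 6.5 kcal/mol. For the third functional, going from B3LYP-D3(BJ)/def2-SVP to ωB97X-D/def2-TZVP//B3LYP-D3(BJ)/def2-SVP, in electronic energy in the gas phase, raises the barrier, counted from the separated molecules, by 7.5 kcal/mol.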